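How far along its path does the saddle point of this step lie, and does the step go with its class?

Let us start with the ring of atoms in which the bonds change, and read it off the reaction as drawn: `CC(=O)[C:4]#[N+:1][O-:8].C/[CH:7]=[CH:9]\C#N>>CC(=O)[C:4]1=[N:1][O:8][C@H:9](C#N)[C@@H:7]1C`.

The step drawn here, read from left to right, is a 1,3-dipolar cycloaddition of a nitrile oxide to an alkene.

Take the two molecules one at a time. The left-hand partner, `CC(=O)[C:4]#[N+:1][O-:8]`, is the nitrile oxide: a chain of three atoms, with C4 triply bonded to N1 and N1 singly bonded to O8. N1 carries the formal positive charge and O8 the formal negative one. The right-hand partner, `C/[CH:7]=[CH:9]\C#N`, is the alkene, with C7 and C9 joined by a double bond. At the saddle point the reacting atoms form a ring of five atoms: C4, N1, O8, C9 and C7.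

Now look at what each of those atoms bears. C4 carries an acetyl group, so the carbon next to C4 is itself double-bonded to an oxygen. N1 and O8 carry no substituent. C7 bears a methyl group and one hydrogen. C9 bears a cyano group and one hydrogen. As drawn, the methyl and cyano groups stand cis across the double bond of the alkene.

Next, the changes in the bonds. Two bonds form. C4-C7 is a new bond from the carbon end of the nitrile oxide to the alkene carbon with the methyl group. O8-C9 is a new bond from the oxygen end to the alkene carbon with the cyano group. C4-N1 drops to a double bond, and C7-C9 drops to a single bond. The formal charges on N1 and O8 are gone in the product, `CC(=O)[C:4]1=[N:1][O:8][C@H:9](C#N)[C@@H:7]1C`. There C4, N1, O8, C9 and C7 make up one closed ring, with the acetyl group on C4, the methyl group on C7 and the cyano group on C9. C7 and C9 are drawn as stereocentres.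

How far have C4-C7 and O8-C9 each come at the saddle point?

A bond's progress is the share made of its change in Wiberg bond order from end to end of the path; the energies, electronic, in the gas phase, at B3LYP-D3(BJ)/def2-SVP, count from the complex of the two partners. 15.6 kcal/mol is the barrier, -29.0 kcal/mol the reaction energy. The saddle point has C4-C7 at 2.13 Å (bond order 0.32) and O8-C9 at 2.51 Å (bond order 0.16). On the mean the two forming bonds have come 25% of their way at the saddle point; the 1,461 steps of its class computed alike show a median of 26%, eight of ten between 21% and 31%: this step lies inside that span. Cut in two at their median reaction energy, -34.6 kcal/mol, these steps part so: the more downhill half has its saddle points at a median of 24%, the other half at 29%: in this class the bonds have come less far at the saddle points of the more downhill steps; this step is of the less downhill half. Three classes computed alike, in the order of their median reaction energies, each with that median and with the median of how far the bonds have come at its saddle points: this step's own class, 1,461 steps: -34.6 kcal/mol, 26%; 43 steps of the kind a 4 pi electrocyclic ring closure of a pentadienyl cation: -19.5 kcal/mol, 29%; 73 steps of the kind a 1,5-shift of an acyl group between the two oxygens of an enol ester of a 1,3-dicarbonyl compound: +0.3 kcal/mol, 50%. For steps of this kind the more reliable ωB97M-V/def2-TZVP puts the reaction energy about 10 kcal/mol lower than B3LYP-D3(BJ)/def2-SVP does, which would make it about -39 kcal/mol for this step. At ωB97M-V/def2-TZVP the median reaction energy for this step's class would be about -45 kcal/mol in place of -34.6 kcal/mol.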